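Two structures, one step: `[H]/N=[C:6](\C)[C:2](N)(NC)[C-:9]=[NH2+:7]>>[H]/N=[C:6](C)/[C:9]([NH2:7])=[C:2](/N)NC`. The forecaster thought of a shift of the imine carbon C6 from C2 to its neighbour C9.

I read the drawing for myself. C2 carries an amino group, a methylamino group, C6 and C9. C9 is the formal carbanion, and it is double-bonded to the positive nitrogen N7. C6 bears a methyl group and the imine nitrogen. The right side has no formal charges. So C9-C6 forms and C2-C6 breaks. C9-N7 drops to a single bond. C2-C9 rises to a double bond.

Now I follow the forecaster step by step. It reasoned that C9 would attack C6 as a nucleophile. It pictured C6 bridging C2 and C9 on the way over. It thought that the electron pair of C2-C6 would become the new pi bond. It judged C6 an easy target, since its pi system could accept the incoming electrons. The forecaster argued that the charge separation would vanish in the neutral product. It concluded that the step should release a great deal of energy. The forecaster inferred an early transition state with a low barrier. C9-C6 should still be long there. C2-C6 should be stretched only slightly.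

That is the forecast. I turn to the calculation and take one question at a time.

How many stages does the path have? The path runs in one stage.

Energy is next, and I fix the convention once. Barriers are counted from the minimum at the reactant end of the path; unless something else is named they are given in electronic energy, in the gas phase, at ωB97M-V/def2-TZVP//B3LYP-D3(BJ)/def2-SVP. The two ends of the step are joined by a reaction energy in electronic energy between the minima at the two ends of the path at ωB97M-V/def2-TZVP//B3LYP-D3(BJ)/def2-SVP in the gas phase that comes to -34.3 kcal/mol.

Now the height of the climb. With the saddle point and the minima on both sides kept as optimised at B3LYP-D3(BJ)/def2-SVP, the barrier in electronic energy above the minimum at the reactant end of the path in the gas phase comes to 22.2 kcal/mol at B3LYP-D3(BJ)/def2-SVP, 23.5 kcal/mol at M06-2X/def2-TZVP and 25.8 kcal/mol at ωB97M-V/def2-TZVP. The blind forecast of 10.0 kcal/mol for the barrier in electronic energy above the minimum at the reactant end of the path at ωB97M-V/def2-TZVP//B3LYP-D3(BJ)/def2-SVP in the gas phase was 15.8 kcal/mol too low.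

I move to the geometry and begin with the bond that breaks. In the calculation it comes in as C2-C6 at 1.55 Å at the reactant end of the path. The stretched value is C2-C6 at 1.76 Å at the transition state. On that same bond, the forecast of 1.85 Å for C2-C6 was 0.09 Å too long, which counts as a hit.

Now the bond that forms. Its end value in the calculation is C9-C6 at 1.47 Å at the product end of the path. The value at the summit of the climb belongs beside its verdict, so I take it now. The optimised structure has C9-C6 at 1.75 Å at the transition state. The forecast of 2.05 Å for C9-C6 was 0.30 Å too long. Side by side, C9-C6 at the transition state, 1.75 Å, and C2-C6, 1.76 Å, are about the same.

Lengths alone leave me short of a measure of progress, so I need charges and bond orders. The charges are IAO charges and the bond orders are of Wiberg's kind, in the IAO basis, at B3LYP-D3(BJ)/def2-SVP.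

The charges come atom by atom. For C9 I set C9 with a charge of -0.20 e at the reactant end of the path beside C9 with a charge of -0.14 e at the transition state. For C6 the pair is C6 with a charge of 0.20 e at the reactant end of the path and C6 with a charge of 0.18 e at the transition state. For C2 the pair is C2 with a charge of 0.18 e at the reactant end of the path and C2 with a charge of 0.23 e at the transition state.

Then the bond orders. The two bonds that form and break come as C9-C6 with a bond order of 0.58 and C2-C6 with a bond order of 0.56. The two bonds around the carbanion centre come as C9-N7 with a bond order of 1.36 and C2-C9 with a bond order of 1.15.

How far has each bond come? C9-C6 stands at 52% of its change in bond order, and C2-C6 stands at 40% of its change in bond order. On average the two forming and breaking bonds stand at 46% of their change in bond order, and the calculation adds a synchronicity of 0.87 at the transition state. Turning to the look of the whole structure, the blind forecast that the transition state would be early does not hold: this is a central transition state.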